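Notes to self on the cycloaddition `C=C[C:9]#[N+:3][O-:2].O=C1C=CC(=O)[CH:4]=[C:8]1F>>C=C[C:9]1=[N:3][O:2][C@:8]2(F)C(=O)C=CC(=O)[C@H:4]12`.

Start with what sits where. In `C=C[C:9]#[N+:3][O-:2]` the reacting carbon C9 carries a vinyl group and is triply bonded to N3, which bears the formal positive charge; O2 at the other end bears the negative one. In `O=C1C=CC(=O)[CH:4]=[C:8]1F` the reacting double bond is C4-C8, part of a six-membered ring with two carbonyl groups. C8 carries the fluorine and C4 a hydrogen, and each of them has a carbonyl carbon as its ring neighbour. The other ring double bond has no label and is still there in the product `C=C[C:9]1=[N:3][O:2][C@:8]2(F)C(=O)C=CC(=O)[C@H:4]12`.

Bookkeeping from the drawings: two bonds form, C9-C4 and O2-C8. C9-N3 drops to a double bond, and C4-C8 drops to a single bond. N3-O2 is drawn single on both sides, and I leave it at that. The reacting atoms C9, N3, O2, C8 and C4 form a ring of five atoms at the transition state. In the product, C9, N3, O2, C8 and C4 make up the new ring, which shares C4-C8 with the carbonyl-bearing ring. C8 ends up with four different neighbours: fluorine, O2, C4 and a carbonyl carbon.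

Questions to carry along the path. Do the bond changes come in one go or in separate phases? Which of the two new bonds moves first? Where on the path does the transition state lie, and how high is it?

Conventions, once: by bond order is meant the Wiberg bond order in the IAO basis, by charge the IAO charge; energies are given in electronic energy at B3LYP-D3(BJ)/def2-SVP in the gas phase, unless something else is named, and a barrier is counted from the complex of the two partners.

On the overall course, along the path the bonds change in one stage.

Now walk from the reactant end and watch the two gaps between the partners, carbon to carbon and oxygen to carbon. At a point on the way up, 25% into the stretch of the path in which the bonds change, the electronic energy at B3LYP-D3(BJ)/def2-SVP in the gas phase stands at 14.2 kcal/mol above the complex of the two partners; C9-C4 is 2.24 Å long (bond order 0.22), O2-C8 is 2.34 Å long (0.15).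

Next thing to locate is the top of the profile. In the calculation the transition state comes at 33% of the stretch of the path in which the bonds change, and judged by how far the bond changes have come, the transition state is early. The height of that top comes out as a 14.9 kcal/mol barrier in electronic energy above the complex of the two partners at B3LYP-D3(BJ)/def2-SVP in the gas phase. A single-point energy on the same geometry gives a 17.1 kcal/mol barrier in electronic energy above the complex of the two partners at ωB97M-V/def2-TZVP//B3LYP-D3(BJ)/def2-SVP in the gas phase.

Then the sequence of the two new bonds. Computed halfway marks: C9-C4 reaches half of its change at 43% of the stretch of the path in which the bonds change, and O2-C8 reaches half of its change at 62% of that stretch. As for the order, along the path O2-C8 lags behind C9-C4.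

What is left is the product end, where the thing to look at is the closed new ring and its two new ring bonds: 100% into the stretch of the path in which the bonds change, the electronic energy at B3LYP-D3(BJ)/def2-SVP in the gas phase stands at 24.6 kcal/mol below the complex of the two partners; C9-C4 is 1.54 Å long (bond order 0.94), O2-C8 is 1.51 Å long (0.87).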